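Start with what is drawn. The small partner is diazomethane, `[CH2:9]=[N+:6]=[N-:2]`: a methylene carbon C9, a central nitrogen N6 with a formal positive charge, and an end nitrogen N2 with a formal negative charge. The other partner is a quinone, `COC(=O)C1=CC(=O)[CH:8]=[CH:5]C1=O`. Its six-membered ring holds two ketone carbonyls and two carbon-carbon double bonds. One of these double bonds carries a methyl ester group on one of its carbons. The other is C5-C8, with one hydrogen on each carbon and a ring carbonyl next to each. The carbonyl next to C5 is the one that also adjoins the ester-bearing carbon; the carbonyl next to C8 lies on the opposite side of the ring.

The product is `COC(=O)C1=CC(=O)[C@H:8]2[N:2]=[N:6][CH2:9][C@H:5]2C1=O`. C9-C5 forms and N2-C8 forms, so a new five-membered ring is fused onto the quinone ring. C5-C8 drops to a single bond, and so does C9-N6. The ester-bearing double bond is drawn unchanged. At the transition state the reacting atoms C9, N6, N2, C8 and C5 form a ring of five atoms.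

That leaves some questions which the drawings cannot answer. How far apart are the ends of the two partners at the start of the bond changes, and what has been paid in energy there? Where on the path does the transition state lie? How high is it? Do the bonds change in one go or in separate phases?

Two conventions are needed for this. On the bonds, by bond order is meant the Wiberg bond order in the IAO basis, by charge the IAO charge. On the energies, what follows is electronic energy at B3LYP-D3(BJ)/def2-SVP in the gas phase wherever nothing else is named, with each barrier counted from the complex of the two partners.

Look at the two gaps that have to close, one at the carbon end of diazomethane and one at its nitrogen end. In the calculation, at 4% of the stretch of the path in which the bonds change the electronic energy at B3LYP-D3(BJ)/def2-SVP in the gas phase is 5.2 kcal/mol above the complex of the two partners, with C9-C5 at 2.66 Å (bond order 0.08), N2-C8 at 2.69 Å (0.06).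

The next thing to ask is where the top of the hill stands. On that count, the transition state comes at 42% of the stretch of the path in which the bonds change, and judged by how far the bond changes have come, the transition state is early. The climb itself comes out as a barrier of 13.5 kcal/mol in electronic energy above the complex of the two partners at B3LYP-D3(BJ)/def2-SVP in the gas phase. A single-point energy on the same geometries yields a barrier of 13.5 kcal/mol in electronic energy above the complex of the two partners at ωB97M-V/def2-TZVP//B3LYP-D3(BJ)/def2-SVP in the gas phase.

As for the course of the bond changes, along the path the bonds change in one stage. For the carbon end, C9-C5 reaches half of its change at 46% of the stretch of the path in which the bonds change. For the nitrogen end, N2-C8 reaches half of its change at 61% of that stretch.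

Now move past the top and look again at the same two contacts and at the energy. The computed path shows that at 76% of the stretch of the path in which the bonds change the electronic energy at B3LYP-D3(BJ)/def2-SVP in the gas phase is 1.7 kcal/mol below the complex of the two partners, with C9-C5 at 1.64 Å (bond order 0.88), N2-C8 at 2.02 Å (0.61).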